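Faced with `C[SiH:3](C)[C:5](c1ccc(Br)cc1)=[O:7]>>C[SiH:3](C)[O:7][C:5]c1ccc(Br)cc1`, the forecaster pictured silicon bridging C5 and O7 at the transition state. The step drawn here, read from left to right, is a 1,2-shift of silicon from carbon to oxygen in an acylsilane. In the reactant Si3 carries two methyl groups and a hydrogen, while C5 bears the para-bromophenyl ring and a double bond to O7. In the product Si3 sits on O7, and C5 keeps only O7 and the ring as neighbours. Si3-O7 forms, Si3-C5 breaks and C5-O7 drops to a single bond.

The forecaster reasoned that the strength of the new silicon-oxygen bond would favour the shift. The forecaster argued that the cost of a divalent carbon and of the lost carbonyl pi bond would push the other way. The forecaster reasoned that donation from the oxygen lone pair and conjugation with the ring would ease part of that cost. The forecaster concluded that the product should lie above the reactant and that the transition state should be late. C5 should by then have given up much of its carbonyl character. The silicon-oxygen contact should be close to a full bond, while the silicon-carbon bond should be stretched but still unsevered. The forecaster assumed that the bridge would keep the atoms close. The forecaster thought that the methyl groups and the hydrogen on silicon would be spectators. The forecaster judged that a pentacoordinate-like silicon would sit comfortably in the bridge and would lower the barrier against an analogous carbon shift.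

The calculation locates a saddle point with a single imaginary frequency of 154i cm-1. Of the stretching of the two forming and breaking bonds in the imaginary mode, Si3-O7 makes up 44%. Take the bond that silicon leaves: the path starts from an Si3-C5 distance of 1.95 Å at the reactant end of the path and passes through an Si3-C5 distance of 2.05 Å at the transition state. The forecast of 2.15 Å for Si3-C5 is 0.10 Å longer than the calculated value and counts as a hit. The new contact ends at an Si3-O7 distance of 1.74 Å at the product end of the path and passes through an Si3-O7 distance of 1.85 Å at the transition state. The forecast of 1.90 Å for Si3-O7 is 0.05 Å longer than the calculated value and counts as a hit.

Now the energies of the step: energies are given in free energy (low modes after Grimme, 1 atm) at B3LYP-D3(BJ)/def2-SVP in the gas phase and a barrier is counted from the minimum at the reactant end of the path, unless something else is named. The step as a whole carries a 29.7 kcal/mol reaction energy between the minima at the two ends of the path, in free energy (low modes after Grimme, 1 atm) at B3LYP-D3(BJ)/def2-SVP in the gas phase. Two continuum media come next. The barrier, counted from the reactant at its lowest located minimum, rises by 1.3 kcal/mol on the way from the gas phase into a conductor-like polarizable continuum model of acetonitrile, at B3LYP-D3(BJ)/def2-SVP, in electronic energy. The barrier, counted from the reactant at its lowest located minimum, moves by 0.5 kcal/mol on the way from the gas phase into the SMD (solvation model based on density) continuum model of toluene, at B3LYP-D3(BJ)/def2-SVP, in electronic energy: the two values count as about the same. Single-point energies on the same geometries then offer a 32.1 kcal/mol barrier above the minimum at the reactant end of the path, in free energy (low modes after Grimme, 1 atm) at B3LYP-D3(BJ)/def2-TZVP//B3LYP-D3(BJ)/def2-SVP in the gas phase. Beside it stands a 31.3 kcal/mol barrier above the minimum at the reactant end of the path, in free energy (low modes after Grimme, 1 atm) at PBE0-D3(BJ)/def2-TZVP//B3LYP-D3(BJ)/def2-SVP in the gas phase. A third such figure is a 28.9 kcal/mol barrier above the minimum at the reactant end of the path, in free energy (low modes after Grimme, 1 atm) at M06-2X/def2-TZVP//B3LYP-D3(BJ)/def2-SVP in the gas phase. The reference figure for the step is a 35.7 kcal/mol barrier above the minimum at the reactant end of the path, in free energy (low modes after Grimme, 1 atm) at B3LYP-D3(BJ)/def2-SVP in the gas phase. The blind forecast of 30.0 kcal/mol for the barrier in free energy (low modes after Grimme, 1 atm) above the minimum at the reactant end of the path at B3LYP-D3(BJ)/def2-SVP in the gas phase lies 5.7 kcal/mol under the calculated value.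

How far have the bonds come at the transition state? For this question, the bond orders are of Wiberg's kind, in the IAO basis and the charges are IAO charges. The calculation has Si3-O7 with a bond order of 0.42 at the transition state, Si3-C5 with a bond order of 0.49 and C5-O7 with a bond order of 1.53. Silicon shows Si3 with a charge of 0.88 e at the reactant end of the path and Si3 with a charge of 1.10 e at the transition state. Oxygen shows O7 with a charge of -0.40 e at the reactant end of the path and O7 with a charge of -0.48 e at the transition state. Measured against the two ends of the path, Si3-O7 stands at 60% of its change in bond order, and Si3-C5 stands at 45% of its change in bond order. Si3-O7 is further along than Si3-C5 at the transition state, with a synchronicity of 0.85 at the transition state. The two forming and breaking bonds have made 52% of their change in bond order on average at the transition state. Along the path the bonds change in one stage. The blind forecast that the transition state would be late does not hold: the transition state is central.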